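The forecaster thought of a thermal hydrogen migration along a conjugated triene as soon as it saw the two structures. The step in question is `Cl[C:5](=[CH2:2])/[CH:11]=[CH:6]\[CH:9]=[CH:7]/[CH3:10]>>Cl/[C:5]([CH3:2])=[CH:11]/[CH:6]=[CH:9]\[CH:7]=[CH2:10]`. Read off the labels, the seven carbons form one open chain in the order C2, C5, C11, C6, C9, C7, C10, and the chlorine stands on C5 on both sides. In the reactant C10 is a methyl carbon at one end of the chain and C2 a methylene carbon at the other, and the drawn double bonds are C5-C2, C6-C11 and C7-C9. H10-C10 breaks and H10-C2 forms. In the same step C10-C7, C9-C6 and C11-C5 each rise to a double bond, while C7-C9, C6-C11 and C5-C2 each drop to a single bond.

The forecaster pictured the chain folded into a helix. It assumed that H10 would pass from one face of the pi system to the opposite face. It reasoned that the cis geometry of the internal double bonds would bring C10 and C2 within reach. The forecaster argued that the step would be nearly symmetric and that the hydrogen would be shared almost equally between the two end carbons. In the forecaster's view the chlorine on C5 would be a weak perturbation and would take no part in the migration. The forecaster concluded that the step would be roughly thermoneutral. It expected a central transition state with H10-C10 a little shorter than H10-C2. It reasoned that the longer helix would allow a comfortable geometry and that the barrier should lie beneath that of a cyclic shift over a shorter chain.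

The calculation now speaks to these points. For its energies, barriers are counted from the reactant at its lowest located minimum; unless something else is named they are given in electronic energy, in the gas phase, at PBE0-D3(BJ)/def2-TZVP//B3LYP-D3(BJ)/def2-SVP. The climb from the reactant is a barrier in electronic energy above the reactant at its lowest located minimum at PBE0-D3(BJ)/def2-TZVP//B3LYP-D3(BJ)/def2-SVP in the gas phase that comes to 18.4 kcal/mol. The blind forecast of 22.0 kcal/mol for the barrier in electronic energy above the reactant at its lowest located minimum at PBE0-D3(BJ)/def2-TZVP//B3LYP-D3(BJ)/def2-SVP in the gas phase came out 3.6 kcal/mol too high. The step as a whole comes with a reaction energy in electronic energy between the separate, relaxed molecules of the two sides at PBE0-D3(BJ)/def2-TZVP//B3LYP-D3(BJ)/def2-SVP in the gas phase that comes to -5.2 kcal/mol.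

The path runs in one stage. The saddle point carries a single imaginary frequency of 1453i cm-1. Of the stretching of the two forming and breaking bonds in the imaginary mode, H10-C2 makes up 50%.

Start with the carbon that gives up the hydrogen. The path opens with an H10-C10 distance of 1.11 Å at the reactant end of the path, and the optimised saddle point has an H10-C10 distance of 1.36 Å at the transition state. The forecast of 1.39 Å for H10-C10 came out 0.03 Å too long, which counts as a hit. The receiving carbon comes next, and at C2 the computed saddle point has an H10-C2 distance of 1.38 Å. The forecast of 1.43 Å for H10-C2 came out 0.05 Å too long, which counts as a hit. The path closes with an H10-C2 distance of 1.10 Å at the product end of the path. Back at the saddle point, H10-C2 at the transition state, 1.38 Å, and H10-C10, 1.36 Å, are about the same.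

The remaining question is how far the electrons and the bonds have come. Here bond orders are Wiberg bond orders in the IAO basis and charges are IAO charges, at B3LYP-D3(BJ)/def2-SVP. The three atoms of the transfer begin with C10 with a charge of -0.39 e at the reactant end of the path, C2 with a charge of -0.30 e and H10 with a charge of 0.14 e. The saddle point has C10 with a charge of -0.34 e at the transition state, C2 with a charge of -0.35 e and H10 with a charge of 0.16 e.

For the two bonds to the hydrogen, the calculation has a bond order of 0.46 for H10-C10 and a bond order of 0.44 for H10-C2. H10-C10 stands at 51% of its change in bond order, and H10-C2 stands at 48% of its change in bond order. Along the chain the transition state has a bond order of 1.36 for C10-C7, a bond order of 1.40 for C9-C6 and a bond order of 1.40 for C11-C5. The remaining chain bonds carry a bond order of 1.46 for C7-C9, a bond order of 1.43 for C6-C11 and a bond order of 1.36 for C5-C2.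

Returning to the hydrogen, H10-C10 and H10-C2 are about equally far along at the transition state. The two forming and breaking bonds have made 49% of their change in bond order on average at the transition state. The saddle point also has a synchronicity of 0.96 at the transition state. The blind forecast that the transition state would be central holds: this is a central transition state.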